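How close can somebody come to the barrier and the transition state of this step with only the structures to look at?

Let us go through it. The forecaster could see the structures, the bonds that change, the level and the medium, and it could see no number of the calculation. The step it saw is `c1ccc([N-:1][N+:2]#[CH:6])cc1.C[C:4]#[C:8]Br>>C[c:4]1[cH:6][n:2][n:1](-c2ccccc2)[c:8]1Br`. As drawn, from left to right, this step is a 1,3-dipolar cycloaddition of a nitrile imine to an alkyne. Partner A is `[CH:6]#[N+:2][N-:1]c1ccccc1`, which bears N1, N2 and C6, and partner B is `C[C:4]#[C:8]Br`, which bears C4 and C8. Partner A carries a phenyl group on N1, and C6 is its carbon end. Partner B has a methyl group on C4 and a bromine on C8. C6-C4 and N1-C8 form, and the product holds a five-membered ring of N1, N2, C6, C4 and C8.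

Now follow the forecaster's thinking. The forecaster reasoned that the new ring would close directly in one transition state. It expected a strongly exothermic step, and it pictured an early transition state. The forecaster judged the carbon end of partner A to be the more reactive terminus. It reasoned that the pull of the bromine would make C8 electrophilic. It expected the C6-C4 distance at the transition state to be noticeably shorter than the N1-C8 distance. The forecaster thought partner A a reactive partner for an alkyne. It expected the bromine and the methyl group each to slow the approach a little. It reasoned that the phenyl ring and the alkyne would hold the complex together, and it expected that hold to add to a barrier counted from the complex. It inferred a figure for the barrier from these thoughts.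

Now we can turn to the calculation. The setting, unless another is named: enthalpy, PBE0-D3(BJ)/def2-TZVP//B3LYP-D3(BJ)/def2-SVP, the gas phase, with a barrier measured from the complex of the two partners. Start with a 7.3 kcal/mol barrier above the separated molecules, in electronic energy at B3LYP-D3(BJ)/def2-SVP in the gas phase. As for what goes into that climb, the 8.9 kcal/mol of electronic energy to distort partner A, the 8.5 kcal/mol of electronic energy to distort partner B and the electronic interaction energy of -10.1 kcal/mol between them add up to the barrier of 7.3 kcal/mol in electronic energy above the separated molecules at B3LYP-D3(BJ)/def2-SVP in the gas phase. Next comes a 12.6 kcal/mol barrier above the complex of the two partners, in enthalpy at PBE0-D3(BJ)/def2-TZVP//B3LYP-D3(BJ)/def2-SVP in the gas phase. The blind forecast of 13.0 kcal/mol for the barrier in enthalpy above the complex of the two partners at PBE0-D3(BJ)/def2-TZVP//B3LYP-D3(BJ)/def2-SVP in the gas phase turned out 0.4 kcal/mol too high, which counts as a hit.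

Now the geometry. The two new bonds end up as a C6-C4 distance of 1.42 Å at the product end of the path and an N1-C8 distance of 1.37 Å. The optimised saddle point has a C6-C4 distance of 2.32 Å at the transition state. The forecast of 2.20 Å for C6-C4 turned out 0.12 Å too short, which counts as a hit. The other new bond appears in that structure as an N1-C8 distance of 2.53 Å. The forecast of 2.50 Å for N1-C8 turned out 0.03 Å too short, which counts as a hit.

That leaves the look of the transition state. The bond orders are of Wiberg's kind, in the IAO basis and the charges are IAO charges, at B3LYP-D3(BJ)/def2-SVP. Inside the two partners, the calculation has N2-N1 with a bond order of 1.45 at the transition state, C6-N2 with a bond order of 2.13 and C4-C8 with a bond order of 2.55. Between them stand C6-C4 with a bond order of 0.22 and N1-C8 with a bond order of 0.15. On the orbitals, the gap from the HOMO of partner B to the LUMO of partner A at B3LYP-D3(BJ)/def2-SVP, 5.4 eV, is smaller than the gap from the HOMO of partner A to the LUMO of partner B at B3LYP-D3(BJ)/def2-SVP, 6.2 eV. On the charges, partner A has given up 0.04 e of charge at the transition state, and partner B has taken up 0.04 e of charge at the transition state. Put on a scale from reactant to product, C6-C4 stands at 17% of its change in bond order at the transition state, and N1-C8 stands at 12% of its change in bond order. On average the two forming bonds stand at 15% of their change in bond order. The blind forecast that the transition state would be early holds: the transition state is early.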